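`CC(C)(C(F)(F)F)[C:4]#[CH:9].C[S:1][OH:5]>>CC(C)(C(F)(F)F)[C:4](=[CH2:9])[S@@:1](C)=[O:5]`

`CC(C)(c1cccc(Cl)c1)[C:4]#[CH:9].C[S:1][OH:5]>>CC(C)(c1cccc(Cl)c1)[C:4](=[CH2:9])[S@@:1](C)=[O:5]`

Each of the two reactions drawn here, read from left to right, is a syn addition of a sulfenic acid to an alkyne over five centres, giving the vinyl sulfoxide.

The single change between the two structures is one group on the alkyne partner: the trifluoromethyl member carries a trifluoromethyl group where the 3-chlorophenyl member carries a 3-chlorophenyl group, attached through a ring carbon. Everything else in the two drawings is alike. Each alkyne is terminal, with C9 bearing its hydrogen and triply bonded to C4. C4 is bonded to a carbon that holds two methyl groups and the varied group. The varied group stands on none of the named atoms: it is attached to the unlabelled carbon next to C4, with that carbon between it and the reacting atoms. The partner in both reactions is one and the same sulfenic acid, in which S1 carries a methyl group and O5, and O5 carries H5.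

In both reactions the O5-H5 bond breaks, the C9-H5 bond forms and the C4-S1 bond forms. The C9-C4 bond is drawn triple in the alkyne and double in the product. The sulfur-oxygen bond is drawn single in the acid and double in the product. Each product is a vinyl sulfoxide: C9 is now a methylene end holding the former H5, and C4 bears the sulfoxide sulfur S1, with its methyl group and O5, alongside the carbon that holds the varied group.

Both members' barriers are counted from the separated molecules; both levels use one set of geometries, optimised at B3LYP-D3(BJ)/def2-SVP; every barrier below is an electronic energy in the gas phase; two barriers that lie 1.0 kcal/mol or less apart count as too close to call.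

At B3LYP/def2-SVP, the trifluoromethyl member has a barrier of 14.8 kcal/mol and the 3-chlorophenyl member one of 14.0 kcal/mol; at 0.8 kcal/mol apart the two are too close to call.

The trifluoromethyl member's barrier stands at 6.9 kcal/mol and the 3-chlorophenyl member's at 3.2 kcal/mol at B3LYP-D3(BJ)/def2-SVP: the 3-chlorophenyl member has the lower barrier, by 3.7 kcal/mol.

Going from B3LYP/def2-SVP to B3LYP-D3(BJ)/def2-SVP, the barrier of the trifluoromethyl member moves by -7.9 kcal/mol, that of the 3-chlorophenyl member by -10.8 kcal/mol; the 3-chlorophenyl member's barrier less the trifluoromethyl member's makes a gap of -0.8 kcal/mol before the change and of -3.7 kcal/mol after, a move of 2.9 kcal/mol.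

With 274 pairs of 197 reactions of this class counted, the sizes of the moves have these medians: 6.4 kcal/mol for a barrier, 0.5 kcal/mol for a gap; for eight of ten gaps the move is 1.0 kcal/mol or less; 125 of the pairs have a gap that is called at B3LYP/def2-SVP: at B3LYP-D3(BJ)/def2-SVP the order is kept in 93 of these, turned round in 1 and too close to call in 31; this pair is among those counted.

Where a further pair of the class comes in, the gap at B3LYP/def2-SVP carries over to B3LYP-D3(BJ)/def2-SVP as it is, within 1.0 kcal/mol in eight cases of ten; a barrier by itself moves by 6.4 kcal/mol in the median, at least twice as far as a gap (0.5 kcal/mol); how true either level is lies outside these numbers.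

For this pair the gap's move is 2.9 kcal/mol: beyond the 1.0 kcal/mol that covers eight cases of ten; the order of the two is too close to call at B3LYP/def2-SVP and called at B3LYP-D3(BJ)/def2-SVP, with the 3-chlorophenyl member the lower.

How often such an estimate holds was counted on some computed cases of the class; for further cases it may hold less often.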